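The forecaster thought at once of the six-membered ring with its three nitrogens, and it reasoned that this ring would accept electrons from the alkene.

The step on the page is `[cH:11]1[cH:2][n:5][n:6][cH:4][n:1]1.C1CC([CH:3]=[CH2:9])C1>>C1CC([C@@H:3]2[C@H:2]3[CH:11]=[N:1][C@H:4]([N:6]=[N:5]3)[CH2:9]2)C1`. The step drawn here, read from left to right, is a Diels-Alder reaction of an azine with an alkene. Partner A is `[cH:11]1[cH:2][n:5][n:6][cH:4][n:1]1`, which bears N1, C2, C4, N5, N6 and C11, and partner B is `[CH2:9]=[CH:3]C1CCC1`, which bears C3 and C9. Two new carbon-carbon bonds form, C2-C3 and C4-C9. N5-N6 and C11-N1 each rise to a double bond, and C3-C9 drops to a single bond.

Which ends of the two molecules should pair most strongly? The forecaster reasoned that C4 would be the most electron-poor end of the ring, with a nitrogen on either side. It reasoned that C2 would be less so, with one nitrogen and one carbon beside it. The forecaster argued that the cyclobutyl group would raise the electron density at C9. It expected C4 and C9 to make the strongest pairing. The forecaster pictured a transition state with C4-C9 clearly shorter than C2-C3.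

How high should the barrier be? The forecaster reasoned that the ring would have to give up its ring stabilisation and that the alkene would bring no activating group. The forecaster inferred a definite figure for the barrier from these two points.

Where on the path should the saddle point lie? The forecaster judged that it would be central. It reasoned that the step would be only modestly exothermic at this stage and that both forming bonds would still be long.

Now the height of the climb. Unless something else is named, barriers are counted from the complex of the two partners and given in electronic energy, in the gas phase, at ωB97M-V/def2-TZVP//B3LYP-D3(BJ)/def2-SVP. In the calculation, on the geometries optimised at B3LYP-D3(BJ)/def2-SVP, the saddle point's and those of the minima on both sides, the barrier in electronic energy above the complex of the two partners in the gas phase comes to 20.2 kcal/mol at B3LYP-D3(BJ)/def2-SVP, 20.2 kcal/mol at M06-2X/6-311+G(d,p), 16.1 kcal/mol at PBE0-D3(BJ)/def2-SVP, 24.3 kcal/mol at ωB97X-D/def2-TZVP and 22.1 kcal/mol at ωB97M-V/def2-TZVP. The blind forecast of 27.0 kcal/mol for the barrier in electronic energy above the complex of the two partners at ωB97M-V/def2-TZVP//B3LYP-D3(BJ)/def2-SVP in the gas phase was 4.9 kcal/mol too high.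

What does the whole step release, and what does the saddle point cost each molecule? The step comes with a reaction energy of -16.2 kcal/mol between the minima at the two ends of the path, in electronic energy at ωB97M-V/def2-TZVP//B3LYP-D3(BJ)/def2-SVP in the gas phase. On the cost of reshaping, the electronic distortion energy of partner A at B3LYP-D3(BJ)/def2-SVP in the gas phase, 23.4 kcal/mol, is larger than that of partner B, 10.9 kcal/mol. Set against this stands an electronic interaction energy of -20.1 kcal/mol between the two distorted partners at the transition state at B3LYP-D3(BJ)/def2-SVP in the gas phase.

Next, the geometry of the saddle point, beginning with the bond that joins C4 to the alkene. The optimised structure has C4-C9 at 2.07 Å at the transition state, set against C4-C9 at 1.56 Å at the product end of the path. The blind forecast of 2.15 Å for C4-C9 at the transition state was 0.08 Å too long, which counts as a hit.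

The bond between C2 and C3 comes next. Here the calculation has C2-C3 at 2.21 Å, set against C2-C3 at 1.57 Å at the product end of the path. The blind forecast of 2.45 Å for C2-C3 at the transition state was 0.24 Å too long.

How far have the bonds come at that point? The bond orders are of Wiberg's kind, in the IAO basis and the charges are IAO charges, at B3LYP-D3(BJ)/def2-SVP. Along the path the bonds change in one stage. The two new bonds show a C2-C3 bond order of 0.36 at the transition state and a C4-C9 bond order of 0.43. Inside the ring stand an N5-N6 bond order of 1.63 and a C2-N5 bond order of 1.25. C2-C3 stands at 38% of its change in bond order, and C4-C9 stands at 45% of its change in bond order. Taking the pair, the two forming bonds have made 42% of their change in bond order on average. The computed structure also has a synchronicity of 0.92 at the transition state. On the place of the saddle point along the path, the blind forecast that the transition state would be central holds: the saddle point is central.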